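A: On seeing the structures, the forecaster thought of a methane loss through a ring of four atoms. It reasoned that the methyl carbon would come off the central carbon while taking the hydrogen from the neighbouring nitrogen.

B: Let us put the structures down before we go on.

A: The reactant is `[H]/N=[C:6](/[NH:3]CC=C)[CH3:8]`. The products are `C=CC[N:3]=[C:6]=N` and `[CH4:8]`. Between these pictures C8-C6 breaks, N3-H3 breaks and C8-H3 forms. The reacting atoms H3, N3, C6 and C8 make up the ring of four.

B: What did the forecaster make of that ring?

A: The forecaster reasoned that a hydrogen bridging a nitrogen and a carbon that both sit on one atom would have poor orbital overlap. It thought that negative character would build on the methyl carbon, and that a methyl group would offer nothing to take it up. The forecaster judged the imino nitrogen to be of some help in absorbing electron density. It expected the allyl group to be a spectator.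

B: And from there to a barrier?

A: The forecaster concluded that the barrier should be that of an unassisted methane extrusion of this kind.

B: What about the geometry?

A: The forecaster argued that the methyl group would have to be partly detached before it could accept the hydrogen, so the carbon-carbon bond should be stretched beyond its normal length. It expected the bond from nitrogen to hydrogen to be lengthened as well. The forecaster pictured both bonds as substantially but incompletely broken, so it expected a central transition state.

B: Now the calculation. Geometry to begin with?

A: The saddle point shows 1.44 Å for C8-H3 and 1.28 Å for N3-H3 and 2.10 Å for C8-C6 at the transition state.

B: How far have the bonds changed there? We need a definition.

A: For what follows, the bond orders are of Wiberg's kind, in the IAO basis and the charges are IAO charges, at B3LYP-D3(BJ)/def2-SVP on the data set's geometries. The calculation gives C8-C6 with a bond order of 0.36 at the transition state, N3-H3 with a bond order of 0.43 and C8-H3 with a bond order of 0.33. The fourth bond of the ring appears as N3-C6 with a bond order of 1.49.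

B: And as shares of each bond's change?

A: On the breaking bonds: C8-C6 has made 64% of its change in bond order, and N3-H3 has made 53% of its change in bond order. On the forming bond: C8-H3 has made 34% of its change in bond order. On the two bonds at the methyl carbon: C8-C6 is further along than C8-H3 at the transition state. Over the set, on average the three forming and breaking bonds stand at 50% of their change in bond order at the transition state.

B: Where does the charge sit in the ring?

A: The calculation gives C8 with a charge of -0.65 e and C6 with a charge of 0.36 e. Beside them stand N3 with a charge of -0.38 e and H3 with a charge of 0.29 e.

B: Then the energies. By which convention?

A: Here energies are given in electronic energy at B3LYP-D3/TZVP in the gas phase, unless something else is named, and a barrier is counted from the reactant as the data set optimised it on its own. The RGD1 data set gives the energies, at B3LYP-D3/TZVP; ours, on the set's geometries, are the bond orders and charges, at B3LYP-D3(BJ)/def2-SVP; the set assigned the saddle point to this reaction with a trained classifier, and it reports no path followed from it at a DFT level.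

B: How high is the saddle point?

A: The calculation gives a barrier in electronic energy at B3LYP-D3/TZVP in the gas phase (above the reactant as the data set optimised it on its own) that comes to 92.8 kcal/mol.

B: And the two sides against each other?

A: It gives a reaction energy in electronic energy at B3LYP-D3/TZVP in the gas phase (between the molecules of the two sides, each as the data set optimised it on its own) that comes to 17.6 kcal/mol. For the way back there is a reverse barrier of 75.2 kcal/mol in electronic energy at B3LYP-D3/TZVP in the gas phase (above the separate products, each as the data set optimised it on its own).

B: Item by item, then. The barrier?

A: On the barrier: the blind forecast of 78.0 kcal/mol for the barrier in electronic energy at B3LYP-D3/TZVP in the gas phase (above the reactant as the data set optimised it on its own) came out 14.8 kcal/mol too low.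

B: The carbon-carbon bond?

A: On C8-C6: the blind forecast of 2.05 Å for C8-C6 at the transition state came out 0.05 Å too short, which counts as a hit.

B: The bond from nitrogen to hydrogen?

A: On N3-H3: the forecast of 1.35 Å for N3-H3 came out 0.07 Å too long, which counts as a hit.

B: And the position of the transition state?

A: On that point, the blind forecast that the transition state would be central holds: the transition state is central.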